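`CC(=O)[C:4](C)=[N+:5]=[N-:8].CC(C)[C:1]#[C:9]C`

When the group on C1 of an alkyne is changed, which other computed quantity moves with the barrier of its cycloaddition to a diazo ketone? The isopropyl member shows the reaction as drawn: `CC(=O)[C:4](C)=[N+:5]=[N-:8].CC(C)[C:1]#[C:9]C>>CC(=O)[C@@:4]1(C)[N:5]=[N:8][C:1](C(C)C)=[C:9]1C`. The diazo ketone `CC(=O)[C:4](C)=[N+:5]=[N-:8]` is common to all five members, and C4 in it carries a methyl and an acetyl group. Two bonds form, C4-C9 and N8-C1, and the reacting atoms C4, N5, N8, C1 and C9 form a ring of five atoms at the transition state. C4-N5 drops to a single bond. C9-C1, drawn triple in the alkyne, is drawn double in the product.

C9 carries a methyl group in every member, and the variation sits on C1, the alkyne carbon that takes up N8. The alkynes fall into three groups by what stands on C1. In `C[C:9]#[C:1]C(C)C`, the isopropyl member, C1 bears a branched carbon with two methyl groups, and the group holds no heteroatom. In `C[C:9]#[C:1]COC(C)=O`, the acetoxymethyl member, and `C[C:9]#[C:1]CC(=O)OC`, the (methoxycarbonyl)methyl member, C1 bears a methylene carbon; the atom beyond it is an oxygen in the former and a carbonyl carbon in the latter. In `C[C:9]#[C:1]c1ccccn1`, the 2-pyridyl member, and `C[C:9]#[C:1]c1cccnc1`, the 3-pyridyl member, C1 is bonded directly to a ring carbon; the ring nitrogen lies one bond from that carbon in the former and two bonds from it in the latter.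

How high are the barriers? Unless something else is named, barriers are counted from the separated molecules and given in electronic energy, in the gas phase, at ωB97M-V/def2-TZVP//B3LYP-D3(BJ)/def2-SVP. In the calculation, the highest barriers in electronic energy above the separated molecules at ωB97M-V/def2-TZVP//B3LYP-D3(BJ)/def2-SVP in the gas phase in the series are about the same: 18.0 kcal/mol for the 3-pyridyl member and 17.8 kcal/mol for the isopropyl member. Among the other three, the barrier in electronic energy above the separated molecules at ωB97M-V/def2-TZVP//B3LYP-D3(BJ)/def2-SVP in the gas phase for the acetoxymethyl member, 15.8 kcal/mol, and that for the 2-pyridyl member, 16.7 kcal/mol, are about the same. The remaining barrier is a 15.6 kcal/mol barrier in electronic energy above the separated molecules at ωB97M-V/def2-TZVP//B3LYP-D3(BJ)/def2-SVP in the gas phase for the (methoxycarbonyl)methyl member. The five barriers span a range of 2.4 kcal/mol between the lowest and the highest value of the barrier in electronic energy above the separated molecules at ωB97M-V/def2-TZVP//B3LYP-D3(BJ)/def2-SVP in the gas phase in the series.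

All five reactions turn an alkyne and the diazo ketone into a ring of five atoms. Which energy change accompanies that closure in each member? For the five reactions, in rising order of the reaction energy in electronic energy between the separate, relaxed molecules of the two sides at ωB97M-V/def2-TZVP//B3LYP-D3(BJ)/def2-SVP in the gas phase: the 2-pyridyl member, -53.3 kcal/mol, and the (methoxycarbonyl)methyl member, -53.2 kcal/mol, about the same; the acetoxymethyl member, -52.1 kcal/mol; the isopropyl member, -50.9 kcal/mol; the 3-pyridyl member, -49.7 kcal/mol. Does the reaction energy go along with the barrier here? Among the five members, in every pair that differs in both, the lower barrier in electronic energy above the separated molecules at ωB97M-V/def2-TZVP//B3LYP-D3(BJ)/def2-SVP in the gas phase goes with the lower reaction energy between the separate, relaxed molecules of the two sides; in one further pair the barrier differs though the reaction energy does not. Now the geometry at the transition state, where the forming bond N8-C1 is the one to ask about. In rising order of the length of N8-C1 at the transition state: the (methoxycarbonyl)methyl member, 2.17 Å, and the acetoxymethyl member, 2.18 Å, and the isopropyl member, 2.18 Å, about the same; the 3-pyridyl member, 2.23 Å, and the 2-pyridyl member, 2.25 Å, about the same. Does the N8-C1 distance at the transition state go along with the barrier? Among the five members, in three of the four pairs that differ in both, the lower barrier in electronic energy above the separated molecules at ωB97M-V/def2-TZVP//B3LYP-D3(BJ)/def2-SVP in the gas phase goes with the shorter N8-C1 distance at the transition state, in the other one with the longer; in three further pairs the barrier differs though that distance does not. The other new bond is C4-C9. Among the two pyridyl members, the optimised structures have C4-C9 at 2.21 Å at the transition state of the 2-pyridyl member and C4-C9 at 2.28 Å at the transition state of the 3-pyridyl member. The two members with a methylene carbon on C1 have C4-C9 at 2.29 Å at the transition state of the (methoxycarbonyl)methyl member and C4-C9 at 2.30 Å at the transition state of the acetoxymethyl member. The isopropyl member has C4-C9 at 2.32 Å at the transition state of the isopropyl member.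

How far have the two new bonds come at this point? The bond orders are of Wiberg's kind, in the IAO basis, at B3LYP-D3(BJ)/def2-SVP. The transition state is early in all five members. N8-C1 and C4-C9 are about equally far along at the transition state of the isopropyl member. In figures, C4-C9 stands at 27% of its change in bond order at the transition state of the isopropyl member, and N8-C1 stands at 28% of its change in bond order. The two pyridyl members, which differ only in the place of the ring nitrogen, remain. C4-C9 stands at 33% of its change in bond order at the transition state of the 2-pyridyl member, and N8-C1 stands at 25% of its change in bond order. C4-C9 stands at 29% of its change in bond order at the transition state of the 3-pyridyl member, and N8-C1 stands at 26% of its change in bond order.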